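Question: for the addition of the ketene `[CH2:1]=[C:4]=[O:8]` to the amidine `[H]/N=[CH:2]/[NH2:5]` that gives `[H]/N=[CH:2]/[CH2:1][C:4]([NH2:5])=[O:8]`, how high is the barrier, how long are the two bonds to N5 at the saddle point, and where does the transition state stand between the two sides?

The forecaster pictured one ring of four reacting atoms, made of C2, N5, C4 and C1. The drawn structures give the changes. With labels the step is `[O:8]=[C:4]=[CH2:1].[H]/N=[CH:2]/[NH2:5]>>[H]/N=[CH:2]/[CH2:1][C:4](=[O:8])[NH2:5]`. C1-C2 forms. C4-N5 forms. N5-C2 breaks. In the reactants C1 and C4 are drawn with a double bond; in the product C1 is a methylene group between C2 and C4, and C4 carries O8 and the amino group N5.

The forecaster reasoned that the middle carbon of the ketene is a strong electrophile and that the amino nitrogen is a good donor. It thought that the contact between these two atoms should develop readily and should be the driving interaction. The forecaster judged the rest to be the weak part. It reasoned that the outer ketene carbon should bond poorly to an imine carbon that it held to be electron-poor. It thought that the bond from the amino nitrogen to that carbon would be strengthened by conjugation with the imine. The forecaster argued that a small ring exchanging two single bonds would suffer from poor orbital overlap. The forecaster concluded that the barrier should stand above that of a simple nucleophilic addition to a ketene.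

For the geometry the forecaster expected the new bond to nitrogen to be fairly advanced, since it thought nitrogen attack to be the driving interaction. It expected the old bond to nitrogen to be stretched beyond its resting length but not yet cleaved. The forecaster guessed the same length for both. The forecaster reasoned that one bond would be substantially formed and the other roughly half broken, and that the making of a stable amide should release a moderate amount of energy. The forecaster concluded that the transition state should be central.

Now the calculation, geometry before energy. The saddle point has lengths of 1.90 Å for C1-C2 and 1.57 Å for C4-N5 and 1.65 Å for N5-C2 at the transition state. For what follows, the bond orders are of Wiberg's kind, in the IAO basis and the charges are IAO charges, at B3LYP-D3(BJ)/def2-SVP on the data set's geometries. On how far each bond stands: C4-N5 stands at 63% of its change in bond order at the transition state, and N5-C2 stands at 42% of its change in bond order. For the carbon-carbon bond, C1-C2 stands at 54% of its change in bond order. For the three as a group, on average the three forming and breaking bonds stand at 53% of their change in bond order. The calculation also gives a synchronicity of 0.90 at the transition state.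

For the energies a convention is needed: energies are given in electronic energy at B3LYP-D3/TZVP in the gas phase, unless something else is named, and a barrier is counted from the separate reactants, each as the data set optimised it on its own. The energies are the RGD1 data set's own, at B3LYP-D3/TZVP; the set assigned the saddle point to this reaction with a trained classifier and reports no path followed from it at a DFT level; bond orders and charges are ours, at B3LYP-D3(BJ)/def2-SVP on the data set's geometries. The calculation gives a barrier of 47.5 kcal/mol in electronic energy at B3LYP-D3/TZVP in the gas phase (above the separate reactants, each as the data set optimised it on its own). Between the two sides it gives a reaction energy of -30.0 kcal/mol in electronic energy at B3LYP-D3/TZVP in the gas phase (between the molecules of the two sides, each as the data set optimised it on its own). For the way back it gives a reverse barrier of 77.5 kcal/mol in electronic energy at B3LYP-D3/TZVP in the gas phase (above the product as the data set optimised it on its own).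

The verdicts, item by item. On the barrier: the blind forecast of 38.0 kcal/mol for the barrier in electronic energy at B3LYP-D3/TZVP in the gas phase (above the separate reactants, each as the data set optimised it on its own) came out 9.5 kcal/mol too low. On the forming bond to nitrogen: the blind forecast of 1.75 Å for C4-N5 at the transition state came out 0.18 Å too long. On the breaking bond to nitrogen: the forecast of 1.75 Å for N5-C2 came out 0.10 Å too long, which counts as a hit. On the place of the saddle point: the blind forecast that the transition state would be central holds: the transition state is central.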